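`C1CCCC(C1)[C:2](=[O:1])[NH:6][c:4]1c(cc(Cl)c[cH:3]1)CN1C(=O)c2c(C1=O)cccc2`

The part that moves is C2-N6 in this molecule: `C1CCCC(C1)[C:2](=[O:1])[NH:6][c:4]1c(cc(Cl)c[cH:3]1)CN1C(=O)c2c(C1=O)cccc2`

The step is a turn around the bond from carbon to nitrogen in an N-aryl amide. C2 carries O1 and a cyclohexane ring, and N6 carries H6 and a benzene ring through C4. One ring neighbour of C4 holds a methylene arm ending in a phthalimide, and a chlorine sits opposite C4. The source of energies and coordinates is OrbMol v2, a neural network potential.

The forecaster began with the start form, where C4 lay on the side of O1 and H6 lay opposite, and took it for the usual extended anilide that kept the cyclohexyl and aryl groups apart. The end form put H6 beside O1 and pushed the aryl ring against the cyclohexyl group, so the forecaster placed it higher in energy, with the ortho arm twisting the ring to ease part of that clash at some cost in conjugation with nitrogen. A contact from H6 to a phthalimide carbonyl oxygen seemed possible in the start form, though a twisted end form could partly keep it. For the barrier, the forecaster reasoned that the overlap between the nitrogen lone pair and the carbonyl had to break, and that the gas phase gave the polar ground state no extra stabilisation. The aryl group competed for the lone pair and the bulky groups strained the planar form, while the ring could still conjugate with nitrogen at the transition state, and together these pointed to a barrier somewhat below that of a simple alkyl amide. At the saddle point, C2-N6 was expected to lose its partial double-bond character and stretch.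

Now for the calculation, geometry first. The side of O1 is held by C4 in the first minimum and by H6 in the second minimum. The torsion O1-C2-N6-C4 moves from about 0° in the first minimum to -70° at the saddle and to about 160° in the second minimum. In the first minimum the torsion angle O1-C2-N6-H6 is about 175°, at the saddle point 61°, in the second minimum about 10°. At the transition state C4 and H6 straddle the carbonyl plane and lean toward O1. At the transition state C2-N6 measures 1.44 Å; it is 1.38 Å in the first minimum and 1.38 Å in the second minimum. For the axis at the transition state the guess, 1.44 Å, equals what was computed. The angle sum at N6 reads about 340° at the saddle point, against 360° in the first minimum and 354° in the second minimum. C2-O1 is 1.22 Å in the first minimum, 1.20 Å at the saddle and 1.22 Å in the second minimum. The group joined through N6-C4 turns as well: the departure from flat about N6-C4 goes from about 10° in the first minimum to about 0° at the transition state and to about 80° in the second minimum. The potential was fitted to ωB97M-V with def2-TZVPD.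

Now the energy profile along the turn. Barriers start from the first minimum, in gas-phase electronic energy. The turn costs a barrier of 15.8 kcal/mol. The path was followed from one initial conformer. The profile also gives a barrier of 10.8 kcal/mol for the way back. The second minimum sits 5.0 kcal/mol above the first. For the barrier the guess stood at 16.5 kcal/mol, 0.7 kcal/mol too high. For end minus start the forecast was 4.5 kcal/mol, 0.5 kcal/mol too low. Only one of the two ways over the top was calculated.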